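`CCOC(=O)[C:8]#[N+:5][S-:6].COC(=O)[C:1]#[C:2]C(F)(F)F`

As drawn, each reacting carbon carries one substituent. C8 bears an ethyl ester group, attached through its carbonyl carbon, and is triply bonded to N5, which is bonded to S6 at the end of the chain. In `CCOC(=O)[C:8]#[N+:5][S-:6]` the formal positive charge sits on N5 and the formal negative charge on S6, and neither of these two atoms bears any other group. The second molecule, `COC(=O)[C:1]#[C:2]C(F)(F)F`, has a triple bond between C1 and C2. C1 bears a methyl ester group, again through its carbonyl carbon, and C2 bears a trifluoromethyl group.

The whole change is written `CCOC(=O)[C:8]#[N+:5][S-:6].COC(=O)[C:1]#[C:2]C(F)(F)F>>CCOC(=O)[c:8]1[n:5][s:6][c:2](C(F)(F)F)[c:1]1C(=O)OC`. Two new bonds form in it: C8-C1 joins the ester-bearing carbon of the first molecule to the ester-bearing carbon of the second, and S6-C2 joins the terminal sulfur to the carbon with the trifluoromethyl group. C8-N5 and C1-C2, drawn as triple bonds in the reactants, remain as bonds of the ring in the product. No bond is drawn as broken, and the product as drawn has no formal charges.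

The product, `CCOC(=O)[c:8]1[n:5][s:6][c:2](C(F)(F)F)[c:1]1C(=O)OC`, has a five-membered ring of one nitrogen, one sulfur and three carbons. Read around that ring, the atoms run C8, N5, S6, C2, C1 and back to C8. The ethyl ester group stays on C8, now the ring carbon next to N5. The methyl ester group stays on C1, which stands between C8 and C2. The two ester groups therefore lie on neighbouring ring carbons. The trifluoromethyl group stays on C2, the ring carbon next to S6.

39 reactions that we have computed ourselves make up a card of this reaction's class: each, as drawn, a 1,3-dipolar cycloaddition of a nitrile sulfide to an alkyne, each with a path that joins its two ends; all of them pair a nitrile sulfide with an internal alkyne, and vary in the group on the nitrile sulfide's carbon and in the group on the beta carbon of the alkynoate; this reaction, of which the same holds, is not among them. The level is ωB97M-V/def2-TZVP//B3LYP-D3(BJ)/def2-SVP in the gas phase, the energies are electronic, and a barrier counts from the separated molecules. From 2.6 kcal/mol to 9.3 kcal/mol run the middle eight tenths of the card's barriers; their median, 5.6 kcal/mol, is what the card estimates for this reaction. How far such an estimate carries, the members show: left out in turn and given the median of the others, they are missed by 2.5 kcal/mol on the mean; for 44% of them the estimate lies within two kcal/mol. This reaction's calculated barrier is 2.1 kcal/mol. That lies under the lower end of the span of the card's middle eight tenths. The estimate is 3.5 kcal/mol too high; this miss is larger than the card's mean error, 2.5 kcal/mol. At the saddle point, C8-C1: between 2.30 Å and 2.51 Å in eight of ten of the card's reactions, 2.41 Å in their median, which is the estimate, 2.45 Å in the calculation, 0.04 Å apart; S6-C2: between 2.61 Å and 2.88 Å in eight of ten of the card's reactions, 2.71 Å in their median, which is the estimate, 2.62 Å in the calculation, 0.09 Å apart. S6-C2 is the longer of the two forming bonds in the card's estimate and in the calculation alike. The saddle point is early, judged by how far the bond changes have come.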